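`O=[C:3]1[CH:8]=[CH:7][C@:9]1(F)c1ccncc1`

As drawn, C9 carries a fluorine and a pyridine ring, joined through the ring carbon opposite the nitrogen, and C9 is bonded directly to the carbonyl carbon C3. C7 and C8 each carry one hydrogen, and they complete a four-membered ring between C3 and C9. The reaction reads `O=[C:3]1[CH:8]=[CH:7][C@:9]1(F)c1ccncc1>>O=[C:3]=[CH:8]/[CH:7]=[C:9](\F)c1ccncc1`. Across the arrow, C3-C9 breaks, C3-C8 rises to a double bond, C7-C9 rises to a double bond, and C8-C7 drops to a single bond. The four-membered ring is gone on the right, and the fluorine and the pyridine ring still stand on C9. The step drawn here, read from left to right, is an electrocyclic ring opening of a cyclobutenone to a vinylketene.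

The saddle point and the minima on both sides were optimised at B3LYP-D3(BJ)/def2-SVP in the gas phase, and every other level discussed here is a single point on those structures. How high is the barrier, what is the reaction energy, and how far do these numbers differ from level to level? Energies are given in electronic energy at B3LYP-D3(BJ)/def2-SVP in the gas phase, unless something else is named, and a barrier is counted from the reactant at its lowest located minimum. The calculation gives a 27.2 kcal/mol barrier in electronic energy above the reactant at its lowest located minimum at B3LYP-D3(BJ)/def2-SVP in the gas phase. Beside it stands a -13.9 kcal/mol reaction energy in electronic energy between the separate, relaxed molecules of the two sides at B3LYP-D3(BJ)/def2-SVP in the gas phase.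

The first single point keeps the basis set and leaves out the dispersion term. This level yields a 27.0 kcal/mol barrier in electronic energy above the reactant at its lowest located minimum at B3LYP/def2-SVP//B3LYP-D3(BJ)/def2-SVP in the gas phase. With it comes a -14.8 kcal/mol reaction energy in electronic energy between the separate, relaxed molecules of the two sides at B3LYP/def2-SVP//B3LYP-D3(BJ)/def2-SVP in the gas phase. What does the dispersion term do to the barrier? At B3LYP-D3(BJ)/def2-SVP, in electronic energy, the D3(BJ) dispersion term moves the barrier, counted from the reactant at its lowest located minimum, by 0.2 kcal/mol, which counts as about the same.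

The next two levels form a pair, one functional with two basis sets. The first of the pair yields a 31.4 kcal/mol barrier in electronic energy above the reactant at its lowest located minimum at M06-2X/6-311+G(d,p)//B3LYP-D3(BJ)/def2-SVP in the gas phase. Next to it stands a -9.7 kcal/mol reaction energy in electronic energy between the separate, relaxed molecules of the two sides at M06-2X/6-311+G(d,p)//B3LYP-D3(BJ)/def2-SVP in the gas phase. Against the level of the optimisation, the shift is plain: set against B3LYP-D3(BJ)/def2-SVP, M06-2X/6-311+G(d,p)//B3LYP-D3(BJ)/def2-SVP raises the barrier, counted from the reactant at its lowest located minimum, by 4.2 kcal/mol, both in electronic energy in the gas phase. The second of the pair yields a 32.0 kcal/mol barrier in electronic energy above the reactant at its lowest located minimum at M06-2X/6-31G(d)//B3LYP-D3(BJ)/def2-SVP in the gas phase. Its reaction energy entry is a -9.5 kcal/mol reaction energy in electronic energy between the separate, relaxed molecules of the two sides at M06-2X/6-31G(d)//B3LYP-D3(BJ)/def2-SVP in the gas phase. Set against B3LYP-D3(BJ)/def2-SVP, M06-2X/6-31G(d)//B3LYP-D3(BJ)/def2-SVP raises the barrier, counted from the reactant at its lowest located minimum, by 4.8 kcal/mol, both in electronic energy in the gas phase.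

The last pair is built in the same way, with a further functional and again two basis sets. Its first member yields a 33.3 kcal/mol barrier in electronic energy above the reactant at its lowest located minimum at ωB97X-D/6-311+G(d,p)//B3LYP-D3(BJ)/def2-SVP in the gas phase. Beside that stands a -7.0 kcal/mol reaction energy in electronic energy between the separate, relaxed molecules of the two sides at ωB97X-D/6-311+G(d,p)//B3LYP-D3(BJ)/def2-SVP in the gas phase. Set against B3LYP-D3(BJ)/def2-SVP, ωB97X-D/6-311+G(d,p)//B3LYP-D3(BJ)/def2-SVP raises the barrier, counted from the reactant at its lowest located minimum, by 6.1 kcal/mol, both in electronic energy in the gas phase. Its second member yields a 33.6 kcal/mol barrier in electronic energy above the reactant at its lowest located minimum at ωB97X-D/def2-SVP//B3LYP-D3(BJ)/def2-SVP in the gas phase. With it comes a -8.2 kcal/mol reaction energy in electronic energy between the separate, relaxed molecules of the two sides at ωB97X-D/def2-SVP//B3LYP-D3(BJ)/def2-SVP in the gas phase. Set against B3LYP-D3(BJ)/def2-SVP, ωB97X-D/def2-SVP//B3LYP-D3(BJ)/def2-SVP raises the barrier, counted from the reactant at its lowest located minimum, by 6.4 kcal/mol, both in electronic energy in the gas phase.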